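A ring closure was the first thing to come to mind on seeing `O[C:3](O)=[O:5].C[C:9](C)=[C:8](C)C>>C[C:9]1(C)[C:3](O)(O)[O:5][C:8]1(C)C`. Partner A is `C[C:9](C)=[C:8](C)C`, which bears C8 and C9, and partner B is `[O:5]=[C:3](O)O`, which bears C3 and O5. Partner B has a central carbon, C3, that carries two hydroxyl groups and a double bond to O5. Partner A has C8 and C9 joined by a double bond, and each of these carbons carries two methyl groups. C9-C3 forms, C8-O5 forms, and the drawn product is a four-membered ring of C3, O5, C8 and C9. In that ring C8-C9 drops to a single bond and C3-O5 drops to a single bond, while C3 keeps both hydroxyl groups.

The forecaster reasoned that a thermal closure to a four-membered ring had no symmetry-allowed suprafacial path. It expected the motion to pass through a twisted and unequal arrangement. The forecaster thought the cost of losing both pi bonds would be large. The forecaster judged that trading two pi bonds for two single bonds in such a ring would make the step uphill. It concluded that an uphill closure of this forbidden type would place the transition state late. The groups were expected to steer the unequal motion. Four methyl groups should make partner A the nucleophile, and C3 should be the electrophilic end of partner B. The forecaster reasoned that the two hydroxyl groups would push electron density into the carbonyl group and weaken it as an electrophile, and that this would add to the barrier. It assumed that the methyl groups on C8 and C9 would add to the cost of the approach. The forecaster expected C9-C3 to be the shorter of the two forming bonds at the transition state and C8-O5 the longer. From these costs the forecaster inferred a figure for the barrier and a distance for each of the two forming bonds.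

Now to the calculation, starting with the geometry of the saddle point. The path runs in one stage. On the carbon side of the new ring, the optimised structure has C9-C3 measuring 1.84 Å at the transition state. The forecast of 2.05 Å for C9-C3 came out 0.21 Å too long. On the oxygen side, the same structure has C8-O5 measuring 2.19 Å. The forecast of 2.25 Å for C8-O5 came out 0.06 Å too long, which counts as a hit. For scale, the closed ring has C9-C3 measuring 1.56 Å at the product end of the path and C8-O5 measuring 1.46 Å.

Bond orders are the next thing to read, and charges are IAO charges and bond orders are Wiberg bond orders in the IAO basis, at B3LYP-D3(BJ)/def2-SVP. The saddle point has C9-C3 with a bond order of 0.52 at the transition state and C8-O5 with a bond order of 0.18. The two drawn double bonds appear there as C8-C9 with a bond order of 1.18 and C3-O5 with a bond order of 1.25. Put as progress, C9-C3 has made 58% of its change in bond order, and C8-O5 has made 20% of its change in bond order. On average the two forming bonds stand at 39% of their change in bond order. On where the saddle point sits along the path, the blind forecast that the transition state would be late does not hold: the transition state is early. At the transition state, C8-O5 is less advanced than C9-C3.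

Next comes the charge. Partner A has given up 0.38 e of charge at the transition state, and partner B has taken up 0.38 e of charge at the transition state. At the oxygen, the path opens with O5 with a charge of -0.51 e at the reactant end of the path and arrives at O5 with a charge of -0.68 e at the transition state. At the other end of the forming carbon-oxygen bond, it opens with C8 with a charge of 0.00 e at the reactant end of the path and arrives at C8 with a charge of 0.28 e at the transition state. Turning to the frontier orbitals, partner A offers the HOMO of partner A at -6.1 eV at B3LYP-D3(BJ)/def2-SVP, and partner B offers the LUMO of partner B at 0.9 eV at B3LYP-D3(BJ)/def2-SVP. The gap from the HOMO of partner B to the LUMO of partner A at B3LYP-D3(BJ)/def2-SVP, 8.8 eV, is larger than the gap from the HOMO of partner A to the LUMO of partner B at B3LYP-D3(BJ)/def2-SVP, 7.0 eV.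

That leaves the cost of the step, and for it energies are given in electronic energy at ωB97M-V/def2-TZVP//B3LYP-D3(BJ)/def2-SVP in the gas phase, unless something else is named, and a barrier is counted from the separated molecules. A synthetic chemist asks what each molecule pays to reach the saddle-point shape. The electronic distortion energy of partner B at B3LYP-D3(BJ)/def2-SVP in the gas phase, 41.7 kcal/mol, is larger than that of partner A, 15.4 kcal/mol. Once distorted, the two partners meet with an electronic interaction energy of -5.0 kcal/mol between the two distorted partners at the transition state at B3LYP-D3(BJ)/def2-SVP in the gas phase. The 15.4 kcal/mol of electronic energy to distort partner A, the 41.7 kcal/mol of electronic energy to distort partner B and the electronic interaction energy of -5.0 kcal/mol between them add up to the barrier of 52.1 kcal/mol in electronic energy above the separated molecules at B3LYP-D3(BJ)/def2-SVP in the gas phase. The figure for the step itself is a 52.8 kcal/mol barrier in electronic energy above the separated molecules at ωB97M-V/def2-TZVP//B3LYP-D3(BJ)/def2-SVP in the gas phase. The blind forecast of 47.0 kcal/mol for the barrier in electronic energy above the separated molecules at ωB97M-V/def2-TZVP//B3LYP-D3(BJ)/def2-SVP in the gas phase came out 5.8 kcal/mol too low.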